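`C/[N:6]=[N+:9](\C)[N-:7]C(=O)C(F)(F)F.Cl[C:8]#[CH:1]>>C[N:6]1[N:9](C)[N:7](C(=O)C(F)(F)F)[CH:1]=[C:8]1Cl`

`CCC[N-:7]/[N+:9](C)=[N:6]/C.Cl[C:8]#[CH:1]>>CCC[N:7]1[N:9](C)[N:6](C)[C:8](Cl)=[CH:1]1`

One class holds both reactions shown: taken from left to right as drawn, either one is a 1,3-dipolar cycloaddition of an azimine to an alkyne.

One thing separates the two azimines: the group on N7, a trifluoroacetyl group in the trifluoroacetyl member and a propyl chain in the propyl member. On the left-hand side, each member has two separate molecules: its open-chain azimine, with N6, N9 and N7 in a row, and chloroacetylene, where C8 carries the chlorine and C1 the hydrogen. On the right-hand side, each member has one molecule, built on a ring of five atoms: N6, N9, N7, C1 and C8. Two new bonds close that ring in both members: N6-C8 and N7-C1. No atom leaves. N6-N9 drops to a single bond, and C8-C1, a triple bond on the left, stands as a double bond on the right. The plus charge drawn on N9 and the minus charge drawn on N7 are gone from the right-hand side. The changed group sits directly on N7, an atom that takes a new bond. On the left, N7 is the negatively charged end of the azimine; on the right, it is the ring nitrogen bonded to C1. In the trifluoroacetyl member, the atom attached to N7 is the carbonyl carbon, with the three fluorines on the next carbon along; in the propyl member, it is a methylene carbon, with the chain running on from there.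

Neither the kind of energy nor the medium changes: each number is an electronic reaction energy in the gas phase; which member has the lower, that is the more negative, reaction energy is said only for differences above 1.0 kcal/mol; a reaction energy is, for both members, the difference between the separate, relaxed molecules of the two sides, left-hand side subtracted from right-hand side; reactants and products keep the structures optimised at B3LYP-D3(BJ)/def2-SVP, at whichever level their energy is computed.

The trifluoroacetyl member has a reaction energy of -69.6 kcal/mol at B3LYP-D3(BJ)/def2-SVP, the propyl member one of -59.2 kcal/mol: the trifluoroacetyl member is lower in reaction energy by 10.4 kcal/mol.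

The trifluoroacetyl member's reaction energy at B3LYP-D3(BJ)/def2-TZVP amounts to -59.1 kcal/mol, the propyl member's to -51.5 kcal/mol; the two differ by 7.6 kcal/mol, with the trifluoroacetyl member the lower.

The difference, the propyl member's reaction energy less the trifluoroacetyl member's, is what a formal exchange would cost or give: the propyl member's reaction forwards together with the trifluoroacetyl member's backwards.

From B3LYP-D3(BJ)/def2-SVP to B3LYP-D3(BJ)/def2-TZVP, +10.5 kcal/mol is the shift of the trifluoroacetyl member's reaction energy and +7.7 kcal/mol that of the propyl member's: the difference goes from +10.4 kcal/mol to +7.6 kcal/mol, a change of 2.8 kcal/mol.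

The count for this class covers 590 pairs built from 390 reactions: one reaction energy shifts by 9.5 kcal/mol and a pair's difference by 1.1 kcal/mol (median sizes); in eight pairs out of ten the difference changes by 1.8 kcal/mol at most; a lower member is named at B3LYP-D3(BJ)/def2-SVP in 463 pairs; at B3LYP-D3(BJ)/def2-TZVP that member stays lower in 425, gives way in none, and the call is too close in 38; this pair was itself counted for the class.

On a further pair from this class, estimate the difference at B3LYP-D3(BJ)/def2-TZVP by the one at B3LYP-D3(BJ)/def2-SVP; eight times out of ten the two lie within 1.8 kcal/mol; the ranking is kept in 425 of 463 ranked pairs; a difference changes by 1.1 kcal/mol in the median, a reaction energy on its own shifts by 9.5 kcal/mol: at least twice as much; what is measured is the change of level, not the error of either level.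

In this pair the difference changes by 2.8 kcal/mol, outside the rule's 1.8 kcal/mol; the trifluoroacetyl member stays the lower member, at B3LYP-D3(BJ)/def2-SVP and at B3LYP-D3(BJ)/def2-TZVP.

How often such an estimate holds was counted on some computed cases of the class; for further cases it may hold less often.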